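`CC(C)(C)[C@H:7]([CH:3]=[CH2:5])[N+:2](C)(C)[O-:4]>>CC(C)(C)/[CH:7]=[CH:3]/[CH2:5][O:4][N:2](C)C`

`CC(C)[C@H:7]([CH:3]=[CH2:5])[N+:2](C)(C)[O-:4]>>CC(C)/[CH:7]=[CH:3]/[CH2:5][O:4][N:2](C)C`

Each of the two reactions drawn here, read from left to right, is a [2,3]-Meisenheimer rearrangement of an allylic amine oxide.

In the tert-butyl member and the isopropyl member alike, the reacting framework is the same: a tertiary amine oxide in which N2 carries two methyl groups, a formal positive charge and the formally negative O4, and is attached to C7, an allylic carbon and a stereocentre. C7 is bonded to C3, and C3 is doubly bonded to the terminal methylene carbon C5. In each reaction C5-O4 forms and C7-N2 breaks. C3-C7 rises to a double bond, and C5-C3 drops to a single bond. The nitrogen-oxygen bond stays in place, and the two methyl groups stay on N2. The one change between the members is the group directly on C7, a reacting atom and one end of the breaking bond: a tert-butyl group in the tert-butyl member, an isopropyl group in the isopropyl member. Each product is an uncharged allylic hydroxylamine ether: the dimethylamino nitrogen N2 is bonded to O4, O4 to the methylene carbon C5, and C5 to C3 of a double bond drawn trans, whose other carbon, C7, bears the varied group.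

A barrier means, for both members, the height above the reactant at its lowest located minimum; all barriers here are electronic energies in the gas phase; both levels use one set of geometries, optimised at B3LYP-D3(BJ)/def2-SVP; no lower barrier is named where the two lie within 1.0 kcal/mol.

The tert-butyl member's barrier stands at 9.6 kcal/mol and the isopropyl member's at 10.8 kcal/mol at B3LYP-D3(BJ)/def2-SVP; the gap is 1.2 kcal/mol, and the lower barrier is the tert-butyl member's.

The tert-butyl member comes to a barrier of 9.7 kcal/mol at B3LYP-D3(BJ)/def2-TZVP, the isopropyl member to one of 11.6 kcal/mol, a gap of 1.9 kcal/mol with the tert-butyl member as the lower.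

Between B3LYP-D3(BJ)/def2-SVP and B3LYP-D3(BJ)/def2-TZVP the two barriers move by +0.1 kcal/mol (the tert-butyl member) and +0.8 kcal/mol (the isopropyl member); the isopropyl member's barrier less the tert-butyl member's makes a gap of +1.2 kcal/mol before the change and of +1.9 kcal/mol after, a move of 0.7 kcal/mol.

Taking the counted pairs of the class together, 128 pairs of 81 reactions, the same change of level moves a barrier by 2.4 kcal/mol in the median and a pair's gap by 0.5 kcal/mol, sizes without sign; eight of ten gaps move by 1.2 kcal/mol or less; of the 64 pairs whose gap is called at B3LYP-D3(BJ)/def2-SVP, the order at B3LYP-D3(BJ)/def2-TZVP is the same in 55, the reverse in none and too close to call in 9; this pair is among those counted.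

When a further pair of the class is taken up, the gap at B3LYP-D3(BJ)/def2-TZVP is usually found within 1.2 kcal/mol of the gap at B3LYP-D3(BJ)/def2-SVP; against a gap's 0.5 kcal/mol, a barrier's own median move is 2.4 kcal/mol: twice as much or more; how true either level is lies outside these numbers.

This pair's own move of the gap, 0.7 kcal/mol, lies within the 1.2 kcal/mol that covers eight cases of ten; the tert-butyl member has the lower barrier at B3LYP-D3(BJ)/def2-SVP and at B3LYP-D3(BJ)/def2-TZVP alike: the order holds.

How often such an estimate holds was counted on some computed cases of the class; for further cases it may hold less often.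

With the geometries unchanged, a better level, ωB97M-V/def2-TZVP, gives barriers of 16.0 kcal/mol for the tert-butyl member and 20.1 kcal/mol for the isopropyl member.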